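As drawn, the diene `[CH2:2]=[CH:5][C:1](=[CH2:3])C` carries a methyl group on C1, an inner carbon of its four-carbon chain, whose ends C2 and C3 are both methylene groups. The other partner, `CO/[CH:8]=[CH:4]/[N+](=O)[O-]`, has a methoxy group on C8 and a nitro group on C4, placed trans across the double bond. Two bonds form, C2-C8 and C3-C4, and they close the six-membered ring of `CO[C@@H:8]1[CH2:2][CH:5]=[C:1](C)[CH2:3][C@H:4]1[N+](=O)[O-]`. In the product the nitro-bearing C4 is joined to C3, which is joined to the methyl-bearing C1. C5-C1 rises to a double bond, while C2-C5, C1-C3 and C8-C4 each become single as drawn. At the transition state the reacting atoms form a ring of six, in the endo shape.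

The forecaster reasoned that the methoxy group would partly quench the pull of the nitro group. It therefore expected a barrier somewhat above that of a plain nitroalkene. For the reaction energy, the forecaster argued that turning two pi bonds into two sigma bonds should release a great deal of energy. It expected a slight offset from the lost conjugation between the methoxy and nitro groups.

A convention is needed at this point: barriers are counted from the separated molecules; unless something else is named they are given in electronic energy, in the gas phase, at ωB97M-V/def2-TZVP//B3LYP-D3(BJ)/def2-SVP. For this saddle point the calculation gives a 22.9 kcal/mol barrier in electronic energy above the separated molecules at ωB97M-V/def2-TZVP//B3LYP-D3(BJ)/def2-SVP in the gas phase. Against that figure, the blind forecast of 20.0 kcal/mol for the barrier in electronic energy above the separated molecules at ωB97M-V/def2-TZVP//B3LYP-D3(BJ)/def2-SVP in the gas phase came out 2.9 kcal/mol too low. On the overall energy change, the blind forecast of -41.0 kcal/mol for the reaction energy in electronic energy between the separate, relaxed molecules of the two sides at ωB97M-V/def2-TZVP//B3LYP-D3(BJ)/def2-SVP in the gas phase came out 5.1 kcal/mol too high.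

The same saddle point can be quoted in other kinds of energy. With the vibrational ground state included, going from electronic energy to electronic energy with zero-point energy at B3LYP-D3(BJ)/def2-SVP in the gas phase raises the barrier, counted from the separated molecules, by 1.3 kcal/mol. Next, going from electronic energy to enthalpy at B3LYP-D3(BJ)/def2-SVP in the gas phase moves the barrier, counted from the separated molecules, by 0.6 kcal/mol, which counts as about the same. The free energy of activation is the free-energy difference between the saddle point and its reference state, thermal and entropic terms included, at a stated standard state. In its harmonic form, going from electronic energy to free energy (harmonic, 1 atm) at B3LYP-D3(BJ)/def2-SVP in the gas phase raises the barrier, counted from the separated molecules, by 14.6 kcal/mol. A change of standard state leads to a 35.6 kcal/mol barrier in free energy (harmonic, 1 M) above the separated molecules at ωB97M-V/def2-TZVP//B3LYP-D3(BJ)/def2-SVP in the gas phase.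

The level of theory can also be varied on fixed geometries: the barrier in electronic energy above the separated molecules in the gas phase, always with the saddle point and the minima on both sides as optimised at B3LYP-D3(BJ)/def2-SVP, comes to 15.4 kcal/mol at B3LYP-D3(BJ)/def2-SVP, 19.0 kcal/mol at M06-2X/6-311+G(d,p), 16.8 kcal/mol at M06-2X/6-31G(d), 22.4 kcal/mol at ωB97X-D/6-311+G(d,p) and 22.9 kcal/mol at ωB97M-V/def2-TZVP. Within that set, in electronic energy in the gas phase, the change from B3LYP-D3(BJ)/def2-SVP to ωB97X-D/6-311+G(d,p)//B3LYP-D3(BJ)/def2-SVP raises the barrier, counted from the separated molecules, by 7.0 kcal/mol. Back at the reference level, treating the low modes separately yields a 38.0 kcal/mol barrier in free energy (low modes after Grimme, 1 atm) above the separated molecules at ωB97M-V/def2-TZVP//B3LYP-D3(BJ)/def2-SVP in the gas phase.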